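How close can somebody come to the barrier and the transition state of this reaction from the structures alone?

Let us begin with what the forecaster could see, and what not. It could see the drawn structures and the bonds that change, and it could see no computed number. Here is the step as drawn: `CC(=O)[N-:2][N+:8](C)=[CH2:7].FC[C:1]#[CH:9]>>CC(=O)[N:2]1[N:8](C)[CH2:7][C:1](CF)=[CH:9]1`. The step drawn here, read from left to right, is a 1,3-dipolar cycloaddition of an azomethine imine to an alkyne. Partner A is `[CH2:7]=[N+:8](C)[N-:2]C(C)=O`, which bears N2, C7 and N8, and partner B is `[CH:9]#[C:1]CF`, which bears C1 and C9.

Read the drawing slowly. In partner A, C7 is a methylene carbon doubly bonded to N8. N8 carries a methyl group and the formal positive charge, and N2 carries an acetyl group and the formal negative charge. In partner B, C1 carries the fluoromethyl group, and C9 is the terminal carbon of the triple bond. The new bonds are C7-C1 and N2-C9. The drawn product has a single bond at C7-N8 and a double bond at C1-C9. That product holds a five-membered ring.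

Now follow the forecaster's thinking. The forecaster reasoned that both new bonds would appear in one transition state. It reasoned that the acetyl group would spread the negative charge of N2 into its carbonyl, and that this would raise the barrier. It thought the fluoromethyl group should lend the attack of C7 some electronic help. It also thought that C1, as the substituted carbon, should offset part of that help. The forecaster judged that the barrier should be that of a stabilised dipole meeting an unactivated terminal alkyne. On the lengths, the forecaster mistook C7 for the most nucleophilic end of the dipole, which in an azomethine imine is the terminal nitrogen, and so reasoned that N2 should trail. It expected C7-C1 to be the shorter of the two forming bonds. The forecaster pictured both forming bonds as still long and the pi systems as largely intact, and it concluded that the transition state should be central.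

Now we can turn to the calculation, one question at a time. The setting, unless another is named: electronic energy, ωB97M-V/def2-TZVP//B3LYP-D3(BJ)/def2-SVP, the gas phase, with a barrier measured from the separated molecules. How high is the climb? The calculation finds a 9.0 kcal/mol barrier above the separated molecules, in electronic energy at ωB97M-V/def2-TZVP//B3LYP-D3(BJ)/def2-SVP in the gas phase. The blind forecast of 20.0 kcal/mol for the barrier in electronic energy above the separated molecules at ωB97M-V/def2-TZVP//B3LYP-D3(BJ)/def2-SVP in the gas phase lies 11.0 kcal/mol over the calculated value. The whole step comes to a reaction energy of -65.8 kcal/mol between the separate, relaxed molecules of the two sides, in electronic energy at ωB97M-V/def2-TZVP//B3LYP-D3(BJ)/def2-SVP in the gas phase.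

What do the frontier orbitals of the two molecules look like? Partner A has the HOMO of partner A at -6.3 eV at B3LYP-D3(BJ)/def2-SVP and the LUMO of partner A at -1.6 eV at B3LYP-D3(BJ)/def2-SVP. Partner B has the HOMO of partner B at -7.8 eV at B3LYP-D3(BJ)/def2-SVP and the LUMO of partner B at 0.1 eV at B3LYP-D3(BJ)/def2-SVP. Pairing them across the two molecules, the gap from the HOMO of partner A to the LUMO of partner B at B3LYP-D3(BJ)/def2-SVP, 6.4 eV, and the gap from the HOMO of partner B to the LUMO of partner A at B3LYP-D3(BJ)/def2-SVP, 6.2 eV, are about the same.

How far apart are the reacting atoms at the saddle point? The optimised structure has C7-C1 measuring 2.25 Å at the transition state. The forecast of 2.20 Å for C7-C1 is 0.05 Å shorter than the calculated value and counts as a hit. The other forming bond appears as N2-C9 measuring 2.32 Å. The forecast of 2.45 Å for N2-C9 is 0.13 Å longer than the calculated value and counts as a hit. For scale, the finished ring has C7-C1 measuring 1.51 Å at the product end of the path and N2-C9 measuring 1.40 Å.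

Lengths are one measure, and electrons give us another. By bond order is meant the Wiberg bond order in the IAO basis, by charge the IAO charge, at B3LYP-D3(BJ)/def2-SVP. The new bonds appear with a C7-C1 bond order of 0.30 at the transition state and an N2-C9 bond order of 0.24. The two drawn multiple bonds stand at a C7-N8 bond order of 1.42 and a C1-C9 bond order of 2.53. Between the molecules, partner A has given up 0.06 e of charge at the transition state, and partner B has taken up 0.06 e of charge at the transition state.

Last comes the look of the transition state. Here, C7-C1 has made 30% of its change in bond order at the transition state, and N2-C9 has made 22% of its change in bond order. The two forming bonds have made 26% of their change in bond order on average. The blind forecast that the transition state would be central does not hold: the saddle point is early.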